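The ring of atoms in which the bonds change at the saddle point of `CC(C)/[CH:6]=[S+:1]/[O-:7].Fc1ccccc1[C:2]#[CH:5]>>CC(C)[C@H:6]1[S:1][O:7][C:2](c2ccccc2F)=[CH:5]1` has five members: C6, S1, O7, C2 and C5. Three of these atoms come from `CC(C)/[CH:6]=[S+:1]/[O-:7]`, where the isopropyl group stands on C6, C6 is doubly bonded to S1, and S1 bears O7. As drawn, S1 carries a formal positive charge and O7 a formal negative one. The other two atoms come from the alkyne `[CH:5]#[C:2]c1ccccc1F`, whose triple bond joins C2, which bears the fluorophenyl group, to C5, the terminal carbon with its hydrogen. Fluorine stands on the ring carbon next to the one that holds C2. The three-atom unit ends in C6 and O7, and the two-atom unit ends in C5 and C2. The arrow pairs these ends in one particular way: C6 bonds to the terminal carbon C5, and O7 bonds to the aryl-bearing carbon C2. C6-C5 forms and O7-C2 forms, so two bonds form and none breaks as drawn. C6-S1 drops to a single bond. C5-C2 is a triple bond on the left of the arrow and a double bond on the right. S1-O7 is drawn single on both sides of the arrow. The product as drawn has a five-membered ring in which S1 stands between C6 and O7, and neither S1 nor O7 bears a formal charge there. C6 now carries a hydrogen, the isopropyl group, S1 and C5, and it is drawn as a stereocentre.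

Energies are electronic, at B3LYP-D3(BJ)/def2-SVP; the barrier is counted from the complex of the two partners; each number in a solvent rests on single points at the gas-phase geometries and is set against the gas phase; 0.5 kcal/mol or less counts as about the same. For this step the calculation gives a barrier of 18.7 kcal/mol in the gas phase. The conductor-like model lowers the barrier by 0.5 kcal/mol in acetonitrile and lowers it by 0.1 kcal/mol in toluene: both count as about the same as in the gas phase. SMD lowers the barrier by 1.2 kcal/mol in acetonitrile and lowers it by 0.9 kcal/mol in toluene. Between the conductor-like model and SMD the barrier differs most for toluene: by 0.8 kcal/mol, SMD's being the lower. Charges are IAO charges. The labelled atoms are C6, S1 and O7 of the unit that bears the isopropyl group and C2 and C5 of the alkyne, and at them C6-C5 and O7-C2 form, C6-S1 drops to a single bond, and C5-C2 is drawn triple on the left of the arrow and double on the right. Signs aside, the labelled atoms bear 0.30 e less charge at the transition state than at the reactant end of the path. Of every 100 steps computed alike whose labelled atoms bear over 0.10 e less charge, signs aside, at the transition state, acetonitrile in the conductor-like model lowers the barrier in 31, leaves it about the same in 35 and raises it in 34: this step is one of the 35 with about the same barrier; in SMD acetonitrile lowers this step's barrier. This step's gas-phase barrier is better taken from ωB97M-V/def2-TZVP, which on the same geometries gives 26.8 kcal/mol.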